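`C[C:5]1=[CH:4][CH2:2][C@@H:9]1C`

Which bonds change in this step, and what barrier does the calculation give for it? As drawn, one methyl group sits on C5 and another sits on C9, and these two carbons are joined by the ring bond C5-C9: `C[C:5]1=[CH:4][CH2:2][C@@H:9]1C>>C/[C:5]([CH:4]=[CH2:2])=[CH:9]\C`. As drawn, from left to right, this step is an electrocyclic ring opening of a cyclobutene.

The reactant `C[C:5]1=[CH:4][CH2:2][C@@H:9]1C` is a four-membered carbon ring, and its atoms run C5, C4, C2, C9 around the ring. C5 carries its methyl group and no hydrogen, and a double bond joins it to C4, which carries one hydrogen. C2 is a methylene carbon, bonded to C4 and to C9. C9 is the one stereocentre of the reactant: it carries a hydrogen and its methyl group, and single bonds join it to C2 and to C5.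

All four ring bonds take part in the change. C2-C9 breaks, and it is the one bond that breaks in this step. C2-C4 rises to a double bond. C5-C9 rises to a double bond. C4-C5 drops to a single bond. No hydrogen and no methyl group changes its carbon.

The product `[CH2:2]=[CH:4]/[C:5](C)=[CH:9]/C` is an open chain, a diene whose new double bonds are C2-C4 and C5-C9, with a defined configuration drawn at C5-C9. C2 is now a methylene end, C4 bears one hydrogen, C5 bears the methyl group and the vinyl group, and C9 bears one hydrogen and one methyl group.

Geometries from B3LYP-D3(BJ)/def2-SVP; on them electronic energies in the gas phase, barriers from the reactant at its lowest located minimum. This step's barrier is 36.9 kcal/mol at M06-2X/def2-TZVP and 37.1 kcal/mol at ωB97M-V/def2-TZVP: it moves by +0.2 kcal/mol. That move has a median of +0.3 kcal/mol in its class (208 steps computed alike) and runs from 0.0 kcal/mol to +0.9 kcal/mol in eight of ten: this step lies inside that span. Between M06-2X/def2-TZVP and ωB97M-V/def2-TZVP the class's median move is small, +0.3 kcal/mol: on a next step of this class computed alike it is the allowance that counts: 0.6 kcal/mol around the barrier at M06-2X/def2-TZVP with the median added, as in eight of ten or more of these steps. For this step the sum is 37.2 kcal/mol and the barrier at ωB97M-V/def2-TZVP 37.1 kcal/mol: 0.1 kcal/mol apart, within the allowance.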